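In `O=CC[S:9][O:4][CH2:8][C:7]#[CH:5]>>O=CC[S@@:9]([CH:5]=[C:7]=[CH2:8])=[O:4]`, C5-S9 forms and C8-O4 breaks. As drawn, from left to right, this step is a [2,3]-sigmatropic rearrangement of a propargylic sulfenate to an allenyl sulfoxide. The reactant `[CH:5]#[C:7][CH2:8][O:4][S:9]CC=O` is an open chain with no ring as drawn. Its sulfur atom S9 has two neighbours: O4 and a methylene carbon that carries an aldehyde group. O4 links S9 to C8, a methylene carbon, and C8 is attached to C7, the inner carbon of a terminal alkyne whose outer carbon C5 bears one hydrogen. The reacting atoms therefore lie along one chain, S9, O4, C8, C7, C5, and its two ends, S9 and C5, are unbonded in the reactant. The aldehyde group and its methylene carbon stand on S9 outside that chain, and the bond from sulfur to that methylene carbon is present on both sides of the arrow. Three further bonds change order as drawn: C7-C8 rises to a double bond, O4-S9 rises to a double bond, and C5-C7, a triple bond in the reactant, is a double bond in the product. At the saddle point the reacting atoms form a ring of five atoms. New in the product `[CH2:8]=[C:7]=[CH:5][S@@:9](=[O:4])CC=O` is an allene unit attached to sulfur through C5, with C8 as its terminal methylene carbon. S9 now bears three groups, the allene unit, O4 and the original side chain, and it is drawn with a defined configuration. Geometries from B3LYP-D3(BJ)/def2-SVP; on them electronic energies in the gas phase, barriers from the reactant at its lowest located minimum. -5.2 kcal/mol: by so much this step's barrier moves from B3LYP-D3(BJ)/def2-SVP, 23.3 kcal/mol, to B3LYP-D3(BJ)/def2-TZVP, 18.1 kcal/mol. Among the 66 steps of its class computed alike the median move is -5.2 kcal/mol; between -6.0 kcal/mol and -4.3 kcal/mol lie eight of ten: this step lies inside that span. The barrier at B3LYP-D3(BJ)/def2-SVP with the class's median added came within 0.9 kcal/mol of the barrier at B3LYP-D3(BJ)/def2-TZVP in eight of ten or more of these steps: allow for as much on a next step of the class. For this step the sum is 18.1 kcal/mol and the barrier at B3LYP-D3(BJ)/def2-TZVP 18.1 kcal/mol: 0.0 kcal/mol apart, within the allowance; taken as it is, the barrier at B3LYP-D3(BJ)/def2-SVP misses that at B3LYP-D3(BJ)/def2-TZVP by 5.2 kcal/mol; this step is itself among the 66 steps counted.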